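`[RhH2+:8]<-1<-2(<-[CH2:5]=[CH:3]1Cc1[nH]c(c(-c3ccccc3)[n:4]1)-c1ccccc1)(<-[P:6](c1ccccc1)(c1ccccc1)CC[P:1]2(c1ccccc1)c1ccccc1)<-[OH:2]C`

The allyl arm of an imidazole ring with two phenyl groups sits side-on on Rh8 through C3 and C5, and you ask what it costs to carry H8 over to C5. Here is the step: `[RhH2+:8]<-1<-2(<-[CH2:5]=[CH:3]1Cc1[nH]c(c(-c3ccccc3)[n:4]1)-c1ccccc1)(<-[P:6](c1ccccc1)(c1ccccc1)CC[P:1]2(c1ccccc1)c1ccccc1)<-[OH:2]C>>[RhH+:8]<-1([C@H:3]([CH3:5])Cc2[nH]c(c([n:4]2)-c2ccccc2)-c2ccccc2)(<-[P:6](c2ccccc2)(CC[P:1]1(c1ccccc1)c1ccccc1)c1ccccc1)<-[OH:2]C`

What happens here is an insertion of an alkene into one rhodium-hydrogen bond of a cationic dihydride. A second hydrogen also sits on Rh8 and remains there in the end structure. At the start Rh8 holds bis(diphenylphosphino)ethane and methanol. At the start the alkene is already lined up with the bond from Rh8 to H8. The coordinates and energies were taken from the neural network potential OrbMol v2. The system is a cation with one charge, taken without a counterion. Forms with the ligands rearranged were not computed.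

The forecaster saw a note on the starting form, the drawing and the kind of step, and no number. It reasoned that H8 sat on a cationic, electron-poor metal, with the alkene already aligned, and that a compact migration with little reorganisation should need only a small barrier; the ligand opposite H8, probably a phosphorus of the chelate or the other hydride, would weaken that bond further. It placed the former H8 on the terminal C5 and left C3 on the metal as a secondary alkyl, whose arm to the ring pressed against the phenyl groups of the chelate and added a little to the barrier, though the rigid bite of the chelate left room. It took methanol for a weak spectator that might lean through H2 toward N4. It judged the trade of the alkene's pi bond and a metal-hydride bond for a carbon-hydrogen and a metal-alkyl bond favourable, yet held the gain to a moderate one, as the product was formally unsaturated, with only partial help from an agostic contact, and the secondary alkyl carried some strain. Given the low barrier and downhill course, it pictured an early saddle point, with H8 still mostly on the metal.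

Now the calculation. OrbMol v2 was fitted to ωB97M-V/def2-TZVPD; a small network trained at this level on similar steps corrected its electronic energies. The electronic energies hold no zero-point energy, while a hydrogen moves in this step. Barriers start from the first minimum, as gas-phase electronic energy. The climb costs a 5.1 kcal/mol barrier. One initial conformer stands behind the barrier. For the barrier the forecast was 7.0 kcal/mol, 1.9 kcal/mol too high. The step ends 1.6 kcal/mol below its start, and the profile gives 6.7 kcal/mol for the reverse step. For the end minus the start the guess was -7.0 kcal/mol, 5.4 kcal/mol too low.

Turn to the geometry. C5-H8 forms while Rh8-H8 and Rh8-C5 turn into an agostic contact. At the top Rh8-H8 measures 1.62 Å; it is 1.57 Å at the outset and 1.91 Å at the finish. On Rh8-H8 at the transition state the forecaster said 1.67 Å, which is 0.05 Å too long. The saddle-point length of C5-H8 is left out, as the method fixes it less well. C5-H8 is 1.17 Å at the finish. The drawing leaves it out, but at the end H8 and C5 are still held by Rh8, an agostic contact. At the outset Rh8-C5 is 2.28 Å, at the top 2.24 Å, at the finish 2.37 Å. Along the former alkene, C3-C5 moves from 1.37 Å through 1.42 Å at the top to 1.50 Å. Rh8-C3 goes from 2.16 Å at the top to 2.08 Å at the finish. On the chelate, at the top Rh8-P6 stands at 2.32 Å; it is 2.37 Å at the outset and 2.21 Å at the finish. Rh8-P1 goes from 2.26 Å through 2.31 Å at the top to 2.36 Å. As for the methanol, the distance H2···N4 keeps the value 1.6 Å from start to end.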